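`C[C@]1(C2CC2)C[C@H:1]2[CH:3]=[N:9][C@:4]1(C)[N:6]=[N:8]2`

C4-N6 and N8-C1 break in this step, and N6 and N8 leave the carbon skeleton as dinitrogen. In the same step N6-N8 rises to a triple bond, C4-N9 rises to a double bond, C1-C3 rises to a double bond, and C3-N9 drops to a single bond. No new bond joins two atoms that are unbonded in the reactant, so the drawn change is the fragmentation of one molecule into two: `C[C@]1(C2CC2)C[C@H:1]2[CH:3]=[N:9][C@:4]1(C)[N:6]=[N:8]2>>C[C@]1(C2CC2)C[CH:1]=[CH:3][N:9]=[C:4]1C.[N:8]#[N:6]`.

The reactant, `C[C@]1(C2CC2)C[C@H:1]2[CH:3]=[N:9][C@:4]1(C)[N:6]=[N:8]2`, is a bicyclic compound in which three bridges of two atoms each join the bridgehead carbons C1 and C4. One bridge is the imine unit of C3 and N9, with one hydrogen on C3. The second is the azo unit of N6 and N8, with N6 attached to C4 and N8 attached to C1. The third is an all-carbon bridge: a methylene group attached to C1 and a quaternary carbon attached to C4. Any two of the bridges close a six-membered ring.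

C4 carries a methyl group, and C1 carries one hydrogen. The quaternary carbon, directly bonded to C4, carries a second methyl group and a cyclopropyl group.

Besides dinitrogen, `N#N`, the product is `C[C:4]1=[N:9][CH:3]=[CH:1]C[C@]1(C)C1CC1`, a dihydropyridine. Its ring is six-membered and contains one nitrogen atom. Going round from N9, the ring runs through C4, the quaternary carbon, the methylene group, C1 and C3. C4 still carries its methyl group, the quaternary carbon still carries its methyl and cyclopropyl groups, and C1 and C3 carry one hydrogen each. The quaternary carbon is the one stereocentre left in the product.

This reaction's class has a card, which rests on 40 reactions of our own computing; each is, as drawn, a retro-Diels-Alder loss of dinitrogen from the bicyclic adduct of an azine and an alkene, and has a path that joins its two ends; all of them start from the adduct of a 1,2,4-triazine and a 1,1-disubstituted alkene. At ωB97M-V/def2-TZVP//B3LYP-D3(BJ)/def2-SVP in the gas phase, all energies are electronic; a barrier counts from the minimum at the reactant end of the path. The card's barriers have a median of 10.2 kcal/mol; eight of ten lie between 9.3 kcal/mol and 11.2 kcal/mol. Tried on its own members, each left out in turn, the median of the others misses the calculated barrier by 0.7 kcal/mol on the mean; 100% of these estimates lie within two kcal/mol. This reaction's own estimate, made without it, is 10.3 kcal/mol. Calculated, the barrier is 10.1 kcal/mol. Against the card's middle eight tenths this barrier lies inside the span. The estimate missed by 0.2 kcal/mol, too high; that is smaller than the card's mean error of 0.7 kcal/mol. At the saddle point, C4-N6: between 1.80 Å and 1.87 Å in eight of ten of the card's reactions, 1.82 Å by the card's estimate, 1.80 Å in the calculation; N8-C1: between 1.77 Å and 1.84 Å in eight of ten of the card's reactions, 1.82 Å by the card's estimate, 1.83 Å in the calculation. As judged by how far its bonds have changed, the saddle point is early.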